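`CN(C)[C@H]1[C@H](C#N)[C@@H:5]2[CH:7]=[CH:1][C@H:4]1[C:9](=O)[O:2]2`

Look at C4-C9 and C5-O2, the two bonds that have to break in `CN(C)[C@H]1[C@H](C#N)[C@@H:5]2[CH:7]=[CH:1][C@H:4]1[C:9](=O)[O:2]2>>O=[C:9]=[O:2].CN(C)[C@H]1[C@H](C#N)[CH:5]=[CH:7][CH:1]=[CH:4]1`. The step drawn here, read from left to right, is a retro-Diels-Alder loss of carbon dioxide from the bicyclic adduct of a 2-pyrone and an alkene. What are you looking at on the left? The reactant is a bicyclic molecule with C4 and C5 as its bridgeheads, each carrying one hydrogen, and three bridges of two atoms run between them. In one bridge, C1 and C7 share a double bond, with C1 on C4 and C7 on C5. The second bridge is a cyclic ester: carbonyl carbon C9 sits on C4, and ring oxygen O2 sits on C5. The third is a pair of saturated carbons: the one on C4 bears the dimethylamino group, and the one on C5 bears the cyano group. What comes off? C9 departs with O2 and its carbonyl oxygen as carbon dioxide, and O2-C9 rises to a double bond. What is new in the six-membered carbon ring left behind? C4-C1 and C7-C5 each rise to a double bond, and C1-C7 drops to a single bond. You now have a cyclohexadiene. The geometries come from B3LYP-D3(BJ)/def2-SVP; the barriers, electronic energies in the gas phase, count from the reactant at its lowest located minimum. From M06-2X/def2-TZVP to ωB97M-V/def2-TZVP this step's barrier goes from 41.4 kcal/mol to 41.0 kcal/mol: by -0.4 kcal/mol. Its class, 244 steps computed alike, has a median of -0.5 kcal/mol for that change, with eight of ten from -0.7 kcal/mol to -0.2 kcal/mol: this step lies inside that span. A next step of this class computed alike: its barrier at M06-2X/def2-TZVP plus the class's median, give or take 0.3 kcal/mol, is what to expect at ωB97M-V/def2-TZVP: it held in eight of ten or more of these steps. If nothing is added, this step's barrier at M06-2X/def2-TZVP is 0.4 kcal/mol off the one at ωB97M-V/def2-TZVP; the sum with the median, 40.9 kcal/mol, is 0.1 kcal/mol off, within the allowance. The 244 steps counted do not include this step.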